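How high is the barrier for `C[O:7][CH:5](C)[CH2:4][N:2](C)O>>C[O:7][CH2:4][CH:5](C)[N:2](C)O`, and what does the transition state of this step look like?

The forecaster pictured a dyotropic rearrangement of the simplest kind: O7 would leave C5 for C4, while N2 would leave C4 for C5. Let us read the drawing slowly to see what that means. In the reactant, C5 carries the methoxy oxygen O7 and a methyl group, and C4 is a methylene carbon that carries N2. N2 also carries a methyl group and a hydroxyl group, and these stay on it. In the product, O7 stands on C4 and N2 stands on C5. Two bonds form and two break: C5-N2 and C4-O7 form, while C5-O7 and C4-N2 break.

Now follow the reasoning of somebody who has only this drawing. The forecaster reasoned that such a shift would be forbidden in its concerted, suprafacial form. The forecaster argued that no polar or radical leaving group would be there to help it. It pictured both migrating atoms bridging C4 and C5 at once, in a ring of four atoms. It expected the cost of stretching two carbon-heteroatom bonds at once to outweigh any help from the lone pairs on oxygen and nitrogen. The forecaster inferred a single figure for the barrier from that cost.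

The shape of the transition state came from a second line of thought. The forecaster assumed that the two ends of the path would lie close in energy, with oxygen on the secondary carbon in one and nitrogen there in the other. The forecaster concluded that the transition state would be central, with the making and breaking of bonds in balance. The forecaster thought that the two carbon-oxygen bonds would have nearly equal lengths at that point, the breaking one marginally shorter than the forming one. It reasoned that bridging oxygen in a four-centre arrangement would have a characteristic distance to each carbon, and it guessed both lengths from that.

Now to the calculation, and to the height you asked about. Unless something else is named, an energy here is an electronic energy at ωB97M-V/def2-TZVP on geometries from B3LYP-D3(BJ)/def2-SVP in the gas phase, and a barrier is counted from the minimum at the reactant end of the path. For this rearrangement the calculation arrives at an 87.2 kcal/mol barrier in electronic energy above the minimum at the reactant end of the path at ωB97M-V/def2-TZVP//B3LYP-D3(BJ)/def2-SVP in the gas phase. The blind forecast of 56.0 kcal/mol for the barrier in electronic energy above the minimum at the reactant end of the path at ωB97M-V/def2-TZVP//B3LYP-D3(BJ)/def2-SVP in the gas phase lies 31.2 kcal/mol under the calculated value.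

Next comes the saddle point itself, which has a single imaginary frequency of 649i cm-1. Take the bond that oxygen leaves, where the structures have a C5-O7 distance of 1.42 Å at the reactant end of the path and a C5-O7 distance of 2.30 Å at the transition state. The forecast of 1.98 Å for C5-O7 is 0.32 Å shorter than the calculated value. Then take the bond that oxygen moves to, with a C4-O7 distance of 1.41 Å at the product end of the path and a C4-O7 distance of 2.20 Å at the transition state. The forecast of 2.02 Å for C4-O7 is 0.18 Å shorter than the calculated value. The guess that the breaking carbon-oxygen bond would be the shorter of the two does not hold: at the transition state, C5-O7 is longer than C4-O7.

On the nitrogen side, the bond that nitrogen leaves comes with a C4-N2 distance of 1.45 Å at the reactant end of the path and a C4-N2 distance of 1.61 Å at the transition state. The bond that nitrogen moves to comes with a C5-N2 distance of 1.47 Å at the product end of the path and a C5-N2 distance of 1.70 Å at the transition state.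

Distances are one way of looking at the four bonds, and electrons are another. The charges are IAO charges and the bond orders are of Wiberg's kind, in the IAO basis, at B3LYP-D3(BJ)/def2-SVP. Around oxygen, the optimised structure has a bond order of 0.15 for C5-O7 at the transition state and a bond order of 0.16 for C4-O7. Around nitrogen, it has a bond order of 0.72 for C4-N2 and a bond order of 0.63 for C5-N2. Oxygen carries -0.39 e on O7 at the reactant end of the path and -0.72 e on O7 at the transition state. Nitrogen carries -0.06 e on N2 at the reactant end of the path and 0.04 e on N2 at the transition state.

Now we can ask how far each bond has come. C5-O7 has made 85% of its change in bond order, and C4-O7 has made 14% of its change in bond order. C5-N2 has made 64% of its change in bond order, and C4-N2 has made 29% of its change in bond order. The four forming and breaking bonds have made 48% of their change in bond order on average. The blind forecast that the transition state would be central holds: the saddle point is central.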